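`COC(=O)C[N:4]=[N+:2]=[N-:6].C[C:1](C=O)=[CH2:9]>>COC(=O)C[N:4]1[N:2]=[N:6][CH2:9][C@:1]1(C)C=O`

`COC(=O)C[N:4]=[N+:2]=[N-:6].C[C:1](C)=[CH2:9]>>COC(=O)C[N:4]1[N:2]=[N:6][CH2:9][C:1]1(C)C`

The two reactions drawn here belong to one class: read from left to right, each is a 1,3-dipolar cycloaddition of an azide to an alkene.

The azide is the same in both reactions: methyl azidoacetate, a methyl ester whose methylene carbon carries the azide chain N4, N2, N6, with N4 on that carbon and N6 at the free end. In the formyl member the alkene is methacrolein, and in the methyl member it is isobutene. Each alkene has a terminal methylene carbon, C9, double-bonded to C1, and C1 carries a methyl group in both. The bond changes are also shared. N4-C1 forms and N6-C9 forms, and these two new bonds close the ring. C1-C9 drops to a single bond, and N4-N2 drops to a single bond. The one group that is changed is the second group on C1: a formyl group in the formyl member, a second methyl group in the methyl member. It sits directly on C1, one of the reacting atoms. Each product is a triazoline, a five-membered ring of N4, N2, N6, C9 and C1 with a double bond between N2 and N6. The ester chain stays on N4. In the formyl member C1 of the product is a stereocentre, drawn as one configuration; in the methyl member it carries two methyl groups.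

The numbers compared are electronic energies in the gas phase; one set of geometries, from B3LYP-D3(BJ)/def2-SVP, serves both levels; gaps of 1.0 kcal/mol or less are left uncalled; both members' barriers are counted from the separated molecules.

At M06-2X/def2-TZVP the barrier is 18.3 kcal/mol for the formyl member and 22.8 kcal/mol for the methyl member: the two lie 4.5 kcal/mol apart, and the formyl member has the lower barrier.

The formyl member comes to a barrier of 16.0 kcal/mol at ωB97M-V/def2-TZVP, the methyl member to one of 20.2 kcal/mol: the formyl member has the lower barrier, by 4.2 kcal/mol.

The barriers move by -2.3 kcal/mol for the formyl member and by -2.6 kcal/mol for the methyl member between M06-2X/def2-TZVP and ωB97M-V/def2-TZVP; taken as the methyl member's barrier less the formyl member's, the gap is +4.5 kcal/mol at M06-2X/def2-TZVP and +4.2 kcal/mol at ωB97M-V/def2-TZVP, a move of 0.3 kcal/mol.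

For the 648 pairs counted in this class, which 640 reactions make up, the same change of level moves a barrier by 2.3 kcal/mol in the median and a pair's gap by 0.2 kcal/mol, sizes without sign; eight of ten gaps move by 0.4 kcal/mol or less; among the 374 pairs with a called gap at M06-2X/def2-TZVP the order is the same at ωB97M-V/def2-TZVP for 353, the other way round for none and too close to call for 21; this pair is one of those counted.

Should a further pair of this class come up, carry the gap over from M06-2X/def2-TZVP to ωB97M-V/def2-TZVP unchanged and allow 0.4 kcal/mol, which covers eight cases of ten; the barriers themselves move at least twice as far: 2.3 kcal/mol in the median against 0.2 kcal/mol; these numbers leave aside how near either level comes to the truth.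

With 0.3 kcal/mol, the move of this pair's gap lies within the allowance of 0.4 kcal/mol; the order of the two holds, with the formyl member the lower at M06-2X/def2-TZVP as at ωB97M-V/def2-TZVP.

How often such an estimate holds was counted on some computed cases of the class; for further cases it may hold less often.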